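The bonds to be made and broken are named by the atom labels of the reaction `C[C:4]1=[C:3](C2CC2)[C:5](=O)[C:6](=[O:2])[N:9]1C>>C/[C:4]([C:3](C1CC1)=[C:5]=O)=[N:9]\C.[C-:6]#[O+:2]`. As drawn, from left to right, this step is a loss of carbon monoxide from a pyrrole-2,3-dione to an imidoylketene. Two bonds break, N9-C6 and C6-C5; every bond in the products joins atoms already bonded in the reactant. The reactant `C[C:4]1=[C:3](C2CC2)[C:5](=O)[C:6](=[O:2])[N:9]1C` is a five-membered ring, and its atoms in order around the ring are N9, C4, C3, C5 and C6. N9 has three single bonds: one to C4, one to C6 and one to a methyl group. C4 bears a second methyl group and is joined by a double bond to C3. C3 bears a cyclopropyl group and has a single bond to C5. C5 is a carbonyl carbon with an unlabelled oxygen atom, and C6 is a carbonyl carbon with O2. The two carbonyl groups are adjacent; C6 stands between C5 and N9, and both of the bonds that break end at C6. C6 departs with O2 as carbon monoxide `[C-:6]#[O+:2]`, where C6-O2 rises to a triple bond, drawn with a negative formal charge on C6 and a positive one on O2. The other product `C/[N:9]=[C:4](\C)[C:3](=[C:5]=O)C1CC1` is an open chain. In it N9-C4 rises to a double bond, giving an imine with a methyl group on N9 and a methyl group on C4. C5-C3 rises to a double bond and C3-C4 drops to a single bond. C5 now bears two double bonds, one to C3 and one to its oxygen, and C3 bears the cyclopropyl group and C4. Barriers from the reactant at its lowest located minimum, in electronic energy, in the gas phase, on geometries optimised at B3LYP-D3(BJ)/def2-SVP. Between M06-2X/def2-TZVP and ωB97M-V/def2-TZVP this step's barrier moves by -0.1 kcal/mol: from 47.2 kcal/mol to 47.1 kcal/mol. Over 176 steps of the class, computed alike, that change has a median of +0.1 kcal/mol; its middle eight tenths run from -0.3 kcal/mol to +0.5 kcal/mol: this step lies inside that span. A small median move, +0.1 kcal/mol: what counts on a next step of this class computed alike is the allowance, 0.4 kcal/mol around the barrier at M06-2X/def2-TZVP with the median added: it held in eight of ten or more of these steps. This step's own sum, 47.3 kcal/mol, misses its barrier at ωB97M-V/def2-TZVP by 0.2 kcal/mol: within the allowance; with nothing added the two barriers lie 0.1 kcal/mol apart; this step is one of the 176 steps counted.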